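Both molecules carry a hydroxyl group on a reacting carbon, and one of them also has a methyl group and a nitrogen on the far end of its carbon-carbon double bond: `C/[C:7](=[CH:9]/O)[NH:6]C.[H]/[N:8]=[CH:3]/O>>C/[C:7]([CH:9](O)[CH:3](O)[NH2:8])=[N:6]/C`. The steps of one class all share one pattern of changing bonds between the same elements; in this step a carbon-carbon bond forms, a hydrogen-nitrogen bond forms, a hydrogen-nitrogen bond breaks, a carbon-nitrogen single bond becomes a double bond, a carbon-carbon double bond becomes a single bond and a carbon-nitrogen double bond becomes a single bond; the members are steps that start from two molecules, taken from a public data set and computed anew. For the class it counts which bonds change and which of them share an atom, nothing else in the molecules; no member has more than 10 non-hydrogen atoms.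

In `C[NH:6]/[C:7](C)=[CH:9]\O` the double bond joins C7 and C9. C9 bears the hydroxyl group and one hydrogen; C7 bears a methyl group and N6, and N6 bears a second methyl group and H6. In `[H]/[N:8]=[CH:3]/O` the double bond joins C3 and N8. C3 bears a hydroxyl group and one hydrogen, and N8 bears one hydrogen. The two molecules are joined at carbon: C9-C3 forms. H6 passes from one nitrogen to the other: N6-H6 breaks and N8-H6 forms. C9-C7 drops to a single bond, C7-N6 rises to a double bond and C3-N8 drops to a single bond. At the saddle point H6, N6, C7, C9, C3 and N8 make up a ring of six atoms. In `C/[N:6]=[C:7](/C)[CH:9](O)[CH:3]([NH2:8])O` the new C9-C3 bond links two carbons that each bear a hydroxyl group and one hydrogen; C3 also bears N8, now an amino group with two hydrogens, and N6 bears its methyl group and the double bond to C7.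

On geometries from B3LYP-D3(BJ)/def2-SVP throughout: electronic energies in the gas phase, with barriers from the separated molecules. This step's barrier reads 36.4 kcal/mol at B3LYP/def2-SVP and 28.9 kcal/mol at B3LYP-D3(BJ)/def2-SVP, a move by -7.5 kcal/mol. Among the 34 steps of its class computed alike the median move is -7.0 kcal/mol; between -7.8 kcal/mol and -5.3 kcal/mol lie eight of ten: this step lies inside that span. Take the barrier at B3LYP/def2-SVP of a next step computed alike and add the median of its class; the barrier at B3LYP-D3(BJ)/def2-SVP should lie within 1.7 kcal/mol of that: the sum lay that near in eight of ten or more of the steps counted. Left as it stands, this step's 36.4 kcal/mol at B3LYP/def2-SVP lies 7.5 kcal/mol from its barrier at B3LYP-D3(BJ)/def2-SVP; once the median is added the distance is 0.5 kcal/mol (the sum: 29.4 kcal/mol): within the allowance. The 34 steps counted include this step.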